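`C[N:6]1[C:5](=[O:8])[C:4](=O)[C:2](Cl)=[C:7]1c1cccc(C#N)c1`

The reactant is built on a five-membered ring with one nitrogen. N6 carries a methyl group and is bonded to C5, a carbonyl carbon that holds O8. C5 is bonded to C4, a second carbonyl carbon, and C4 is bonded to C2, which bears the chlorine. C2 is joined by a double bond to C7, and C7 bears the phenyl ring with its cyano group and is bonded back to N6.

The reaction as drawn is `C[N:6]1[C:5](=[O:8])[C:4](=O)[C:2](Cl)=[C:7]1c1cccc(C#N)c1>>C/[N:6]=[C:7](\c1cccc(C#N)c1)[C:2](Cl)=[C:4]=O.[C-:5]#[O+:8]`.

The step drawn here, read from left to right, is a loss of carbon monoxide from a pyrrole-2,3-dione to an imidoylketene.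

Which bonds does the drawing change? N6-C5 breaks and C5-C4 breaks, and C5 leaves with O8 as carbon monoxide. In the open chain, N6-C7 rises to a double bond, C4-C2 rises to a double bond, and C2-C7 drops to a single bond; in the carbon monoxide, C5-O8 rises to a triple bond.

How high is the saddle point between these two ends, and what number stands for that height? Several kinds of energy can be quoted for one and the same saddle point, so a convention comes before any value. For this text, the level is ωB97M-V/def2-TZVP//B3LYP-D3(BJ)/def2-SVP in the gas phase and the energies are given in electronic energy, unless something else is named; a barrier is counted from the reactant at its lowest located minimum.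

What is the height in that convention? The calculation finds a barrier of 46.8 kcal/mol in electronic energy above the reactant at its lowest located minimum at ωB97M-V/def2-TZVP//B3LYP-D3(BJ)/def2-SVP in the gas phase.

What happens once the vibrations enter? Zero-point energy is the term to place next, and with it the step has a barrier of 43.2 kcal/mol in electronic energy with zero-point energy above the reactant at its lowest located minimum at ωB97M-V/def2-TZVP//B3LYP-D3(BJ)/def2-SVP in the gas phase.

Where does the enthalpy stand? The same saddle point comes out with a barrier of 44.0 kcal/mol in enthalpy above the reactant at its lowest located minimum at ωB97M-V/def2-TZVP//B3LYP-D3(BJ)/def2-SVP in the gas phase.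

What does the free energy say? The free energy of activation is the gap in free energy between the saddle point and the reactant, the quantity that enters the rate constant of a step. With all modes treated as harmonic, the step has a barrier of 41.5 kcal/mol in free energy (harmonic, 1 atm) above the reactant at its lowest located minimum at ωB97M-V/def2-TZVP//B3LYP-D3(BJ)/def2-SVP in the gas phase.

Does the handling of the low modes matter? Treated after Grimme, these modes give a barrier of 42.1 kcal/mol in free energy (low modes after Grimme, 1 atm) above the reactant at its lowest located minimum at ωB97M-V/def2-TZVP//B3LYP-D3(BJ)/def2-SVP in the gas phase.

One choice remains, the standard state. Taken with harmonic modes, the other standard state gives a barrier of 41.5 kcal/mol in free energy (harmonic, 1 M) above the reactant at its lowest located minimum at ωB97M-V/def2-TZVP//B3LYP-D3(BJ)/def2-SVP in the gas phase. Taken with the low modes after Grimme, it gives a barrier of 42.1 kcal/mol in free energy (low modes after Grimme, 1 M) above the reactant at its lowest located minimum at ωB97M-V/def2-TZVP//B3LYP-D3(BJ)/def2-SVP in the gas phase.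

Where does the step lead? The imidoylketene and carbon monoxide stand at the other end of the path.

The step has a reaction energy of 33.1 kcal/mol in electronic energy between the minima at the two ends of the path at ωB97M-V/def2-TZVP//B3LYP-D3(BJ)/def2-SVP in the gas phase.

It has a reaction energy of 41.9 kcal/mol in electronic energy between the minima at the two ends of the path at B3LYP-D3(BJ)/def2-SVP in the gas phase.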